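Read from the drawing, the reacting atoms are the alcohol carbon and its hydroxyl group at one end of a four-carbon chain, whose other end carries an aldehyde group: `O=CCC[CH2:6][OH:9]>>[H][H].O=CCC[CH:6]=[O:9]`.

This step is classed by the bonds that change in it: a hydrogen-hydrogen bond forms, a carbon-hydrogen bond breaks, a hydrogen-oxygen bond breaks and a carbon-oxygen single bond becomes a double bond; the other members are steps that start from one molecule, taken from two public data sets and computed anew, that share this pattern. For the class it counts which bonds change and which of them share an atom, nothing else in the molecule; no member has more than 9 non-hydrogen atoms.

The reactant is one open-chain molecule of four carbons and two oxygens. Its aldehyde carbon stands at one terminus, and two methylene groups separate that carbon from C6. C6 is itself a methylene carbon: it carries O9, H6, a second hydrogen and the neighbouring chain carbon. O9 carries C6 and H9. The molecule is neutral, with no formal charge on any atom, and the left side of the arrow holds no second reactant. H6 on carbon and H9 on oxygen are the two hydrogens that leave. C6-H6 breaks, O9-H9 breaks, the new bond H9-H6 forms, and O9-C6 rises to a double bond. At the saddle point the reacting atoms C6, O9, H9 and H6 form a ring of four atoms. Two molecules stand on the right: dihydrogen and butanedial, whose new aldehyde group has C6 bearing one hydrogen and the chain carbon beside its double bond to O9.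

Counted from the minimum at the reactant end of the path: electronic energies, gas phase, geometries from B3LYP-D3(BJ)/def2-SVP throughout. From B3LYP/def2-SVP to B3LYP-D3(BJ)/def2-SVP this step's barrier goes from 89.2 kcal/mol to 88.7 kcal/mol: by -0.5 kcal/mol. Among the 106 steps of its class computed alike the median move is -0.5 kcal/mol; between -1.0 kcal/mol and -0.3 kcal/mol lie eight of ten: this step lies inside that span. A small median move, -0.5 kcal/mol: the allowance is what to mind; the barrier at B3LYP-D3(BJ)/def2-SVP of a next step computed alike is estimated by its barrier at B3LYP/def2-SVP with the class's median added, give or take 0.5 kcal/mol: of the steps counted, eight of ten or more bear that out. For this step the sum of 89.2 kcal/mol and the median is 88.7 kcal/mol; the barrier at B3LYP-D3(BJ)/def2-SVP is 88.7 kcal/mol, 0.0 kcal/mol away, within the allowance; without the median the distance is 0.5 kcal/mol. This step is itself among the 106 steps counted.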